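What is "the barrier" of the step `O=[C:8]=[C:5](Cl)Cl.CC(C)(C)C[C:1]#[CH:7]>>CC(C)(C)C[C:1]1=[CH:7][C:8](=O)[C:5]1(Cl)Cl`, when one saddle point can be quoted as several numbers, all correct?

Two bonds have to be made, C5-C1 and C8-C7. No bond has to be broken outright. C5-C8, drawn double on the left with the oxygen on C8 and both chlorines on C5, drops to a single bond. C7-C1 is drawn triple on the left and double on the right. C1 carries the neopentyl chain, C7 carries its hydrogen, and both groups stay where they are. Read around the new ring, the atoms run C1, C7, C8, C5 and back to C1. The product is a ring of four carbon atoms, with a carbonyl group next to a carbon bearing two chlorines. The step drawn here, read from left to right, is a [2+2] cycloaddition of a ketene with an alkyne to a cyclobutenone.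

Three things are open. How high is the saddle point of this step? From which starting point is that height counted? And what does the height read at other levels on the same structures?

An answer needs a stated convention before it can carry a number. Unless the sentence names something else, read every energy as electronic energy at ωB97M-V/def2-TZVP on geometries from B3LYP-D3(BJ)/def2-SVP in the gas phase and every barrier as measured from the separated molecules. The step then has a barrier of 12.1 kcal/mol above the separated molecules, in electronic energy at ωB97M-V/def2-TZVP//B3LYP-D3(BJ)/def2-SVP in the gas phase. That count starts from the two molecules kept apart. The path itself starts elsewhere, at the minimum where the two partners lie in a complex. From that complex the step has a barrier of 17.1 kcal/mol above the complex of the two partners, in electronic energy at ωB97M-V/def2-TZVP//B3LYP-D3(BJ)/def2-SVP in the gas phase. How far apart do the two zeros lie at the level of the geometries? Counted from the complex of the two partners the barrier in electronic energy at B3LYP-D3(BJ)/def2-SVP in the gas phase is 7.8 kcal/mol higher than counted from the separated molecules. The depth of the complex is no sharp number here: in a double-zeta basis close partners borrow each other's basis functions, and that lowers both the complex and the transition state by a few kcal/mol against the separated molecules. Both zeros belong to the same saddle point.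

The second thing that varies is the level of theory. The structures stay as they are, and the energy is evaluated anew on each of them. Level after level on the same structures (the saddle point and the minima on both sides, from B3LYP-D3(BJ)/def2-SVP), the barrier in electronic energy above the separated molecules in the gas phase reads 5.8 kcal/mol at B3LYP-D3(BJ)/def2-SVP, 4.2 kcal/mol at B3LYP-D3(BJ)/6-31G(d), 10.3 kcal/mol at M06-2X/6-311+G(d,p), 8.8 kcal/mol at M06-2X/6-31G(d) and 12.1 kcal/mol at ωB97M-V/def2-TZVP. Each reading can then be set against the level that supplied the geometries. Set against B3LYP-D3(BJ)/def2-SVP, B3LYP-D3(BJ)/6-31G(d)//B3LYP-D3(BJ)/def2-SVP lowers the barrier, counted from the separated molecules, by 1.6 kcal/mol; both barriers are in electronic energy in the gas phase. Next, set against B3LYP-D3(BJ)/def2-SVP, M06-2X/6-31G(d)//B3LYP-D3(BJ)/def2-SVP raises the barrier, counted from the separated molecules, by 3.0 kcal/mol; both barriers are in electronic energy in the gas phase. In the same way, set against B3LYP-D3(BJ)/def2-SVP, M06-2X/6-311+G(d,p)//B3LYP-D3(BJ)/def2-SVP raises the barrier, counted from the separated molecules, by 4.5 kcal/mol; both barriers are in electronic energy in the gas phase.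

Where does the step lead? The path ends in the ring drawn above. The step has a reaction energy of -50.7 kcal/mol between the minima at the two ends of the path, in electronic energy at ωB97M-V/def2-TZVP//B3LYP-D3(BJ)/def2-SVP in the gas phase. The calculation gives a reaction energy of -51.3 kcal/mol between the minima at the two ends of the path, in electronic energy at B3LYP-D3(BJ)/def2-SVP in the gas phase.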